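How close do the two reacting carbons stand at the saddle point, and how high is the barrier to reach it? The step is drawn as `[n+]1([cH:5][cH:1]c(N[C@H]2[C@@H]3N(C(=C(CS3)C)C([O-])=O)C2=O)cc1)Cc1ccccc1.F[C:4](F)F>>[C:4]([C@H:1]1[C](C=C[N+](=[CH:5]1)Cc1ccccc1)N[C@H]1[C@@H]2N(C(=C(C)CS2)C([O-])=O)C1=O)(F)(F)F`. The step is an attack of a small carbon radical on a ring carbon of a six-membered aromatic ring. The ring in question holds a positively charged nitrogen that bears the benzyl group, and the fused bicyclic part of the substrate carries the carboxylate group. C1 bears a hydrogen and is bonded to C5 and to the ring carbon that holds the amino nitrogen; C5 is bonded to the charged ring nitrogen. C4 is the carbon of the trifluoromethyl radical, with its three fluorines. One bond forms, C1-C4, and none is drawn as breaking. In the product C1 holds the trifluoromethyl group beside its hydrogen, C1-C5 turns into a single bond, C5 is doubly bonded to the ring nitrogen, and the unpaired electron is drawn on the carbon that holds the amino nitrogen. How long is the forming bond at the transition state, and how much has the ring bond C1-C5 changed there? The saddle point shows C1-C4 at 2.27 Å at the saddle and C1-C5 measuring 1.38 Å in the transition state. For comparison, the calculation gives C1-C5 measuring 1.36 Å at the reactant end of the path and C1-C5 measuring 1.49 Å at the path's product end, and the forming bond appears as C1-C4 measuring 1.55 Å at the end of the path. What height belongs to this geometry, and where does the step finish? Barriers count from the isolated molecules, in gas-phase free energy (low modes after Grimme, at 298 K and 1 atm). Behind the geometries and energies stands OrbMol v2 (a neural network potential). This step has a 14.2 kcal/mol barrier. Its balance comes to a -9.6 kcal/mol reaction energy between the separate, relaxed molecules of both sides. The barrier rests on one initial conformer. The potential approximates ωB97M-V/def2-TZVPD. To match DFT on similar steps, the energy of the separated reactants was raised by four tenths of a kcal/mol.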